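The question asks which bonds change in the step `C/[N:5]=[C:9](\C(F)(F)F)[O:6][c:3]1ccc(C=O)cc1>>C[N:5]([C:9](C(F)(F)F)=[O:6])[c:3]1ccc(C=O)cc1`, and what barrier that change carries.

The reacting atoms of the reactant stand in a line of connections: C3, O6, C9, N5. C3 is a carbon of a benzene ring, and the ring carbon para to it bears a formyl group. C3 carries no hydrogen, and its one substituent outside the ring is O6. O6 links C3 to C9 through two single bonds. C9 bears a trifluoromethyl group and is joined to O6 by a single bond and to N5 by a double bond. N5 bears a methyl group and has C9 as its one other neighbour. The reactant is an aryl imidate, and none of O6, C9 or N5 carries a hydrogen. The benzene ring is its one ring.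

As drawn, from left to right, this step is a Chapman rearrangement.

Four bonds change, and reactant and product are isomers. C3-O6 breaks and C3-N5 forms, and the aryl group passes from O6 to N5 with its formyl group in place. O6-C9 rises to a double bond, and C9-N5 drops to a single bond. The methyl group stays on N5, the trifluoromethyl group stays on C9, and the benzene ring stays whole. The product is a tertiary amide: N5 now bears the aryl ring through C3 beside its methyl group and C9, and O6 is now a carbonyl oxygen bound to C9 alone.

Barriers from the reactant at its lowest located minimum, in electronic energy, in the gas phase, on geometries optimised at B3LYP-D3(BJ)/def2-SVP. Between M06-2X/def2-TZVP and ωB97M-V/def2-TZVP this step's barrier moves by -3.6 kcal/mol: from 44.0 kcal/mol to 40.4 kcal/mol. Eight of ten of the 117 steps of its class computed alike show a move between -3.9 kcal/mol and -2.7 kcal/mol, with a median of -3.1 kcal/mol: this step lies inside that span. The barrier at M06-2X/def2-TZVP with the class's median added came within 0.8 kcal/mol of the barrier at ωB97M-V/def2-TZVP in eight of ten or more of these steps: allow for as much on a next step of the class. On this step itself 44.0 kcal/mol with the median added gives 40.9 kcal/mol, 0.5 kcal/mol from the 40.4 kcal/mol at ωB97M-V/def2-TZVP: within that allowance; without the median added the miss is 3.6 kcal/mol; this step is itself among the 117 steps counted.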